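`CO[C:2]([O:1][CH2:6][C:7](c1cc(F)cc(F)c1)=[CH2:8])=[S:5]`

A ring of six atoms, S5, C2, O1, C6, C7 and C8, holds every bond that changes in `CO[C:2]([O:1][CH2:6][C:7](c1cc(F)cc(F)c1)=[CH2:8])=[S:5]>>CO[C:2](=[O:1])[S:5][CH2:8][C:7](c1cc(F)cc(F)c1)=[CH2:6]`. The reactant is an O-allyl O-methyl thionocarbonate: C2 carries S5 through a double bond, a methoxy group, and O1, which links it to the allyl part. The allyl part runs from the methylene carbon C6, bonded to O1, through the middle carbon C7 to the terminal methylene carbon C8, which is joined to C7 by a double bond. C7 bears a phenyl ring with two fluorine atoms, each meta to C7. S5 and C8 are the two ends of the chain of ring atoms and share no bond in the reactant. In the rearrangement the S5-C8 bond forms and the O1-C6 bond breaks in the same step, which carries the allyl part from oxygen to sulfur. C2-O1 rises to a double bond and S5-C2 drops to a single bond. C6-C7 rises to a double bond and C7-C8 drops to a single bond. The product is a thiolo compound in which C2 is a carbonyl carbon and C6 is the terminal methylene carbon. The numbers of 33 reactions of our own computing, each, as drawn, a [3,3] rearrangement of an O-allylic thiono compound to the S-allylic thiolo compound, drawn as one step, stand together on a card (a summary in numbers, counted over reactions of one class) of this reaction's class; without exception they start from an O-allyl O-methyl thionocarbonate with a group on the middle carbon of the allyl part; where a reaction has more than one path, the card counts the one that passes through a chair-shaped saddle point. Measured from the minimum at the reactant end of the path, every barrier here is an electronic energy at ωB97M-V/def2-TZVP//B3LYP-D3(BJ)/def2-SVP in the gas phase. On the card the middle eight tenths of the barriers run from 27.4 kcal/mol to 32.7 kcal/mol, around a median of 29.0 kcal/mol. As an estimate for a member left out, the median of the others has a mean absolute error of 1.6 kcal/mol; for 73% of the members it lies within two kcal/mol. The estimate for this reaction is 28.9 kcal/mol: the median of the members beside it. Computed, this reaction's barrier comes to 31.4 kcal/mol. Against the card's middle eight tenths this barrier lies inside the span. At 2.5 kcal/mol too low, the estimate's miss is larger than the card's mean error of 1.6 kcal/mol. At the saddle point, for S5-C8 the card's middle eight tenths run from 2.55 Å to 2.64 Å, the card's estimate is 2.61 Å, the calculated length 2.56 Å; for O1-C6 the card's middle eight tenths run from 1.88 Å to 1.95 Å, the card's estimate is 1.92 Å, the calculated length 1.88 Å.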